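`c1cc(-c2ccoc2)[n:6][c:9]([N:7]=[N+:3]=[N-:4])c1>>c1cc(-c2ccoc2)[n:6]2[n:4][n:3][n:7][c:9]2c1`

`C[Si](C)(C)c1ccc[c:9]([N:7]=[N+:3]=[N-:4])[n:6]1>>C[Si](C)(C)c1ccc[c:9]2[n:7][n:3][n:4][n:6]12`

Each of the two reactions drawn here, read from left to right, is an azide-tetrazole ring closure.

What stays the same in both reactions is the reacting core: a pyridine ring with its ring nitrogen N6, and an azide chain on the neighbouring ring carbon C9. The chain runs from C9 to N7, then to the central N3, and ends at the terminal N4. In the 3-furyl member and in the trimethylsilyl member alike, the terminal N4 bonds to the ring nitrogen, and N6-N4 forms. No bond is drawn as breaking. C9-N7, a single bond in the azide, gains double-bond character. The one group that differs stands on the other ring carbon bonded to N6, on the opposite side of that nitrogen from C9. In the 3-furyl member this carbon carries a furan ring, and in the trimethylsilyl member it carries a silicon atom with three methyl groups. Either way the group sits next to N6, an atom that gains a bond. Each product is a bicycle with the group still in place. Its new ring holds five atoms, four nitrogens and one carbon, and shares an edge with the six-membered ring.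

The barriers are given in electronic energy, in the gas phase; both levels use one set of geometries, optimised at B3LYP-D3(BJ)/def2-SVP; the zero of both barriers is the reactant at its lowest located minimum; gaps of 1.0 kcal/mol or less are left uncalled.

At B3LYP/def2-SVP the calculation gives 20.7 kcal/mol for the 3-furyl member and 19.3 kcal/mol for the trimethylsilyl member: the two lie 1.4 kcal/mol apart, and the trimethylsilyl member has the lower barrier.

The 3-furyl member's barrier stands at 19.6 kcal/mol and the trimethylsilyl member's at 18.0 kcal/mol at B3LYP-D3(BJ)/def2-SVP: the two lie 1.6 kcal/mol apart, and the trimethylsilyl member has the lower barrier.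

The barriers move by -1.1 kcal/mol for the 3-furyl member and by -1.3 kcal/mol for the trimethylsilyl member between B3LYP/def2-SVP and B3LYP-D3(BJ)/def2-SVP; with its sign, as the trimethylsilyl member's barrier less the 3-furyl member's, the gap reads -1.4 kcal/mol and then -1.6 kcal/mol: a move of 0.2 kcal/mol.

With 442 pairs of 386 reactions of this class counted, barriers move by 0.6 kcal/mol in the median, gaps by 0.1 kcal/mol, each taken without its sign; in eight of ten pairs the gap moves by 0.1 kcal/mol at most; among the 89 pairs with a called gap at B3LYP/def2-SVP the order is the same at B3LYP-D3(BJ)/def2-SVP for 82, the other way round for none and too close to call for 7; this pair is one of those counted.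

Should a further pair of this class come up, the gap at B3LYP-D3(BJ)/def2-SVP is estimated as the gap at B3LYP/def2-SVP, plus or minus 0.1 kcal/mol in eight cases of ten; a single barrier is another matter: its median move, 0.6 kcal/mol, is at least twice the gap's, 0.1 kcal/mol; these numbers leave aside how near either level comes to the truth.

This pair's gap moves by 0.2 kcal/mol, beyond the allowance of 0.1 kcal/mol; and the order stands: the lower barrier is the trimethylsilyl member's at B3LYP/def2-SVP and at B3LYP-D3(BJ)/def2-SVP.

How often such an estimate holds was counted on some computed cases of the class; for further cases it may hold less often.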